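`C[C:3]#[N+:6][O-:5].CC[C:8](C)=[S:9]`

A methyl group sits on C3, and a methyl group and an ethyl group sit on C8, in the reaction `C[C:3]#[N+:6][O-:5].CC[C:8](C)=[S:9]>>CC[C@@:8]1(C)[O:5][N:6]=[C:3](C)[S:9]1`. C3 is triply bonded to N6, which carries the positive formal charge, and N6 is singly bonded to O5, which carries the negative one. C8 is doubly bonded to S9, and S9 bears no further group. The step drawn here, read from left to right, is a 1,3-dipolar cycloaddition of a nitrile oxide to a thiocarbonyl group. Partner A is `C[C:3]#[N+:6][O-:5]`, which bears C3, O5 and N6, and partner B is `CC[C:8](C)=[S:9]`, which bears C8 and S9. The product `CC[C@@:8]1(C)[O:5][N:6]=[C:3](C)[S:9]1` holds a ring of five atoms, in the sequence C8, O5, N6, C3, S9. Two bonds form to close it, C3-S9 and O5-C8. S9-C8 drops to a single bond, and C3-N6 drops to a double bond. The methyl group stays on C3, and the methyl and ethyl groups stay on C8.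

Several questions stay open. How long are the two new bonds at the transition state, and how far has each come? Where between reactant and product does that point lie? Which partner gives up electrons, what does it cost to bend each partner into shape, and how high is the barrier?

At the transition state the reacting atoms form a ring of five atoms, and the optimised structure has 2.49 Å for C3-S9 and 2.29 Å for O5-C8 at the transition state. For the finished bonds the calculation has C3-S9 measuring 1.78 Å at the product end of the path and O5-C8 measuring 1.44 Å. To gauge the progress of each bond, note that the charges are IAO charges and the bond orders are of Wiberg's kind, in the IAO basis, at B3LYP-D3(BJ)/def2-SVP. The bond order of C3-S9 at the transition state, 0.25, and that of O5-C8, 0.22, are about the same. The two forming bonds have made 24% of their change in bond order on average at the transition state. C3-S9 and O5-C8 are about equally far along at the transition state, with a synchronicity of 0.99 at the transition state. The bonds already present in the partners stand at a C3-N6 bond order of 2.19 at the transition state, an S9-C8 bond order of 1.58 and an N6-O5 bond order of 1.38. This is an early transition state, and the path runs in one stage.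

As for which partner gives electrons, partner A has given up 0.05 e of charge at the transition state, and partner B has taken up 0.05 e of charge at the transition state. The energies come next: barriers are counted from the separated molecules; unless something else is named they are given in electronic energy, in the gas phase, at PBE0-D3(BJ)/def2-TZVP//B3LYP-D3(BJ)/def2-SVP. Between the frontier orbitals, the gap from the HOMO of partner A to the LUMO of partner B at B3LYP-D3(BJ)/def2-SVP, 5.0 eV, is smaller than the gap from the HOMO of partner B to the LUMO of partner A at B3LYP-D3(BJ)/def2-SVP, 6.6 eV. The cost of bending each partner into shape is given by one comparison: the electronic distortion energy of partner B at B3LYP-D3(BJ)/def2-SVP in the gas phase, 3.0 kcal/mol, is smaller than that of partner A, 12.9 kcal/mol. Set against that cost is an electronic interaction energy of -16.3 kcal/mol between the two distorted partners at the transition state at B3LYP-D3(BJ)/def2-SVP in the gas phase. How high is the barrier? The calculation gives a barrier of 2.1 kcal/mol in electronic energy above the separated molecules at PBE0-D3(BJ)/def2-TZVP//B3LYP-D3(BJ)/def2-SVP in the gas phase. Where does the step end? The path closes with a -46.3 kcal/mol reaction energy in electronic energy between the separate, relaxed molecules of the two sides at PBE0-D3(BJ)/def2-TZVP//B3LYP-D3(BJ)/def2-SVP in the gas phase.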